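`CC[C@@:7]1(c2cc(F)cc(F)c2)[CH2:5][C:8](=O)[O:3]1>>CC[C:7](c1cc(F)cc(F)c1)=[CH2:5].O=[C:8]=[O:3]`

`CC[C@@:7]1(c2ccc(C(C)=O)cc2)[CH2:5][C:8](=O)[O:3]1>>CC[C:7](c1ccc(C(C)=O)cc1)=[CH2:5].O=[C:8]=[O:3]`

Each of the two reactions drawn here, read from left to right, is a loss of carbon dioxide from a beta-lactone ([2+2] cycloreversion to an alkene).

The single change between the two structures is the aryl group on C7: a 3,5-difluorophenyl ring in the 3,5-difluorophenyl member, a 4-acetylphenyl ring in the 4-acetylphenyl member. Everything else in the drawings is shared. Each reactant holds a four-membered ring of C7, C5, C8 and O3. C8 is the carbonyl carbon of the lactone; it carries an exocyclic oxygen as well as the ring oxygen O3. C5 is a ring methylene. C7 is the quaternary ring carbon and a stereocentre: it bears an ethyl group, the aryl group, C5 and O3.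

In both members the same two bonds break, C5-C8 and C7-O3, and no bond forms between atoms that were apart. C5-C7 rises to a double bond, and O3-C8 rises to a double bond. The changed group is bonded directly to C7, an atom whose bond to O3 breaks. On that aryl ring, the two fluorines stand meta to the bond to C7, and the acetyl group stands para to it.

The products are carbon dioxide, built from C8, O3 and the exocyclic oxygen, and an alkene. In the alkene, C5 is a terminal methylene and C7 keeps the ethyl group and the aryl group of its member.

Each structure is the one optimised at B3LYP-D3(BJ)/def2-SVP, whatever the level of its energy; no lower barrier is named where the two lie within 1.0 kcal/mol; a barrier means, for both members, the height above the reactant at its lowest located minimum; electronic energy and the gas phase hold for every barrier here. The 3,5-difluorophenyl member's barrier stands at 40.7 kcal/mol and the 4-acetylphenyl member's at 39.6 kcal/mol at M06-2X/def2-TZVP; between the two lies a gap of 1.1 kcal/mol, the 4-acetylphenyl member being the lower. At ωB97M-V/def2-TZVP one finds a barrier of 40.2 kcal/mol for the 3,5-difluorophenyl member and of 39.6 kcal/mol for the 4-acetylphenyl member; the gap, 0.6 kcal/mol, is too close to call. The 3,5-difluorophenyl member's barrier moves by -0.5 kcal/mol from M06-2X/def2-TZVP to ωB97M-V/def2-TZVP, the 4-acetylphenyl member's by 0.0 kcal/mol; taken as the 4-acetylphenyl member's barrier less the 3,5-difluorophenyl member's, the gap is -1.1 kcal/mol at M06-2X/def2-TZVP and -0.6 kcal/mol at ωB97M-V/def2-TZVP, a move of 0.5 kcal/mol. With 196 pairs of 106 reactions of this class counted, a single barrier moves by a median of 0.6 kcal/mol, the gap of a pair by a median of 0.3 kcal/mol, signs left aside; eight of ten gaps keep within 0.5 kcal/mol; among the 145 pairs with a called gap at M06-2X/def2-TZVP the order is the same at ωB97M-V/def2-TZVP for 139, the other way round for none and too close to call for 6; this pair is one of those counted. When a further pair of the class is taken up, take the gap at M06-2X/def2-TZVP as the estimate of the gap at ωB97M-V/def2-TZVP, usually to within 0.5 kcal/mol; against a gap's 0.3 kcal/mol, a barrier's own median move is 0.6 kcal/mol: twice as much or more; how true either level is lies outside these numbers. The gap of this pair moves by 0.5 kcal/mol, which lies within the 0.5 kcal/mol of eight in ten; the pair's order, called at M06-2X/def2-TZVP, comes too close to call at ωB97M-V/def2-TZVP.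

How often such an estimate holds was counted on some computed cases of the class; for further cases it may hold less often.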